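Let us put the two molecules on the board and read them before anything else. The dipole is `[CH:4]#[N+:1][NH-:2]`: three heavy atoms in a row, with C4 at one end carrying a hydrogen, N1 in the middle with the formal positive charge, and N2 at the other end carrying a hydrogen and the formal negative charge. The alkene is `C[C:3](C)=[CH2:6]`: C3 bears both methyl groups, C6 is a plain methylene end. Neither partner carries any other group.

The dipole has two unlike ends and the alkene has two unlike ends, so there are two ways to close the ring. On the substituted carbon at nitrogen path, C4-C6 forms and N2-C3 forms, which gives `C[C:3]1(C)[NH:2][N:1]=[CH:4][CH2:6]1`. On the substituted carbon at carbon path, C4-C3 forms and N2-C6 forms, which gives `C[C:3]1(C)[CH:4]=[N:1][NH:2][CH2:6]1`. Both products are rings of five atoms, and in both the methyl groups stay on C3.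

What would we say from the structures alone? The forecaster reasoned that the filled frontier orbital of the dipole would be concentrated on its carbon end. It thought, probably mistakenly, that the empty frontier orbital of the alkene would lean toward the methylene end; in the usual picture it is the alkene's filled orbital that leans that way. Pairing these two ends should then leave the nitrogen end to meet the carbon with the methyl groups. The forecaster argued that the carbon end of the dipole would also need more room than the nitrogen end at that carbon. It reasoned that any positive character arising there should be supported by the two methyl groups. The forecaster expected that the substituted carbon at nitrogen path would have the lower barrier. It expected a clear gap but no enormous one, because it thought the unsubstituted dipole would polarise the addition only mildly.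

We need a convention for the energies: barriers are counted from the separated molecules; unless something else is named they are given in electronic energy, in the gas phase, at ωB97M-V/def2-TZVP//B3LYP-D3(BJ)/def2-SVP. On the order of the two barriers, the blind forecast that the substituted carbon at nitrogen path would have the lower barrier holds: the barrier in electronic energy above the separated molecules at ωB97M-V/def2-TZVP//B3LYP-D3(BJ)/def2-SVP in the gas phase on the substituted carbon at nitrogen path, 9.6 kcal/mol, is lower than that on the substituted carbon at carbon path, 11.8 kcal/mol. For the size of the difference, the blind forecast of 3.0 kcal/mol for the gap by which the substituted carbon at nitrogen path would lie below the other, both barriers taken in electronic energy above the separated molecules at ωB97M-V/def2-TZVP//B3LYP-D3(BJ)/def2-SVP in the gas phase, came out 0.8 kcal/mol too large, which counts as a hit.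

As the calculation has it, the barrier in electronic energy above the separated molecules at ωB97M-V/def2-TZVP//B3LYP-D3(BJ)/def2-SVP in the gas phase of the substituted carbon at nitrogen path lies 2.2 kcal/mol below that of the substituted carbon at carbon path. In short, the substituted carbon at nitrogen path is favoured over the substituted carbon at carbon path, of the paths computed.

Now we look at the two saddle points themselves, where the reacting atoms form a ring of five atoms on either path. A word on terms: by bond order is meant the Wiberg bond order in the IAO basis, by charge the IAO charge, at B3LYP-D3(BJ)/def2-SVP. On where they lie along the way, the transition state is early in both paths. At the one saddle point, C4-C6 has made 27% of its change in bond order at the transition state of the substituted carbon at nitrogen path, and N2-C3 has made 19% of its change in bond order. At the other, C4-C3 has made 27% of its change in bond order at the transition state of the substituted carbon at carbon path, and N2-C6 has made 24% of its change in bond order.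

What about the charges on the ends of the dipole? At the carbon end, the charge on C4 at the transition state of the substituted carbon at carbon path, -0.15 e, and that at the transition state of the substituted carbon at nitrogen path, -0.14 e, are about the same. At the nitrogen end, the charge on N2 at the transition state of the substituted carbon at nitrogen path, -0.39 e, is more negative than that at the transition state of the substituted carbon at carbon path, -0.35 e.

How do the two product sides compare? There, the reaction energy in electronic energy between the separate, relaxed molecules of the two sides at ωB97M-V/def2-TZVP//B3LYP-D3(BJ)/def2-SVP in the gas phase on the substituted carbon at carbon path, -65.6 kcal/mol, is higher than that on the substituted carbon at nitrogen path, -68.4 kcal/mol.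

We finish with the barriers at the level of the geometries, where the barrier in electronic energy above the separated molecules at B3LYP-D3(BJ)/def2-SVP in the gas phase on the substituted carbon at nitrogen path, 5.9 kcal/mol, is lower than that on the substituted carbon at carbon path, 8.5 kcal/mol.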